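`CO[C:3]1=[C:5](C)[CH2:8][S:6](=O)(=O)[CH2:1]1>>CO[C:3]([C:5](C)=[CH2:8])=[CH2:1].O=[S:6]=O`

`COC(=O)C[C:3]1=[C:5](C)[CH2:8][S:6](=O)(=O)[CH2:1]1>>COC(=O)C[C:3]([C:5](C)=[CH2:8])=[CH2:1].O=[S:6]=O`

The two reactions shown share their class: either one, taken from left to right as drawn, is a cheletropic loss of sulfur dioxide from a 3-sulfolene to a diene.

Same in the methoxy member and the (methoxycarbonyl)methyl member: the left-hand side is one molecule, a five-membered ring of four carbons and one sulfur, and the sulfur carries two oxygens. Going round the ring: S6, C1, C3, C5, C8, back to S6, with the ring double bond between C3 and C5 and a methyl group on C5. The right-hand side is two molecules, an open-chain diene and sulfur dioxide.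

Gone on the right: C8-S6 and C1-S6 break, and S6 has no bond to carbon there. New on the right: C8-C5 and C3-C1 each rise to a double bond, with C8 and C1 as the methylene ends of the diene. C5-C3 drops to a single bond.

The one changed group stands on C3, on both sides, so it sits on an atom whose bonds change, next to C1 and C5. In the methoxy member, the oxygen of the methoxy group is bonded to C3. In the (methoxycarbonyl)methyl member, a methylene carbon is bonded to C3, and the ester group hangs on that methylene carbon, one atom further off.

One definition serves both members: right-hand side less left-hand side, taken between the separate, relaxed molecules of the two sides; two reaction energies within 1.0 kcal/mol of each other are too close to call; otherwise the more negative one is named as the lower; the structures of reactants and products were optimised once, in the gas phase, and both media use them; the level B3LYP-D3(BJ)/def2-SVP and electronic energy are common to the four reaction energies.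

In the gas phase the reaction energy of the methoxy member is 5.0 kcal/mol and that of the (methoxycarbonyl)methyl member 10.6 kcal/mol; the two differ by 5.6 kcal/mol, with the methoxy member the lower.

For the reaction energy in a conductor-like polarizable continuum model of toluene the calculation returns 7.0 kcal/mol for the methoxy member and 11.9 kcal/mol for the (methoxycarbonyl)methyl member: the methoxy member is lower in reaction energy by 4.9 kcal/mol.

The difference, the (methoxycarbonyl)methyl member's reaction energy less the methoxy member's, is what a formal exchange would cost or give: the (methoxycarbonyl)methyl member's reaction forwards together with the methoxy member's backwards.

From the gas phase to the conductor-like model of toluene, +2.0 kcal/mol is the shift of the methoxy member's reaction energy and +1.3 kcal/mol that of the (methoxycarbonyl)methyl member's; the difference between the two changes by 0.7 kcal/mol, from +5.6 kcal/mol to +4.9 kcal/mol.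

For 365 pairs from 285 reactions of the class, the median shift of a reaction energy is 1.7 kcal/mol in size, the median change of a difference 0.2 kcal/mol; eight in ten differences change by 0.5 kcal/mol or less; ranking is possible in the gas phase for 269 pairs: in the conductor-like model of toluene the ranking comes out the same in 262, opposite in none, too close to call in 7; that count includes this pair.

In the case of one more pair from this class, carry the difference in the gas phase over unchanged; eight times out of ten the difference in the conductor-like model of toluene lies within 0.5 kcal/mol of that; in 262 of the 269 ranked pairs the lower member stays the same; for a single reaction energy the median shift is 1.7 kcal/mol, two times the difference's 0.2 kcal/mol or more; the accuracy of the continuum model is not what these counts test.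

In this pair the difference changes by 0.7 kcal/mol, outside the rule's 0.5 kcal/mol; the methoxy member stays the lower member, in the gas phase and in the conductor-like model of toluene.

How often such an estimate holds was counted on some computed cases of the class; for further cases it may hold less often.

A basis as small as def2-SVP describes oxidised sulfur poorly. The gas-phase reaction energies are better taken from ωB97M-V/def2-TZVP, which on the same geometries gives +14.5 kcal/mol for the methoxy member and +18.2 kcal/mol for the (methoxycarbonyl)methyl member.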